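Begin with the groups beside the moving bond, as that is where your question, how these two amides turn and at what cost, finds its answer. Here they are: `CC(C)(C)c1ccc2oc(N3CC[CH2:1][N:7]([C:4](=[O:2])[CH:3]4CCOC[CH2:6]4)[CH2:5]C3)nc2c1`, case A, and `Cn1n[cH:12][c:13]([C:14]([N:8]2[CH2:10]C[C@H]([NH:9]c3cc(=O)[nH]c4ccccc34)[CH2:11]2)=[O:15])c1Cl`, case B. In each drawing the carbonyl carbon holds its oxygen, a ring carbon and a ring nitrogen, and that nitrogen carries a methylene carbon on either side. In each the step is a turn around the bond from carbon to nitrogen of a tertiary amide. The neighbours part ways from there. In case A, C3 belongs to a saturated six-membered ring containing one oxygen, and N7 sits in a seven-membered ring with a second nitrogen, which carries a fused benzoxazole with a tertiary butyl group. In case B, C13 belongs to a five-membered aromatic ring with two nitrogens, with C12 on one flank and a chlorine-bearing carbon on the other, while N8 sits in a five-membered ring. The origin of the geometries and energies is a neural network potential, OrbMol v2. Take case A first, keeping your eye on O2 and on C1 and C5, the ring carbons bonded to N7. Barriers start from the starting form, as gas-phase electronic energy. The path reaches a saddle point 17.1 kcal/mol above the start for case A. One starting conformer of each molecule was followed. C1 and C5 of case A trade places: C1 is on the side of O2 at the start, C5 at the end. At the transition state C1 and C5 of case A straddle the carbonyl plane and lean toward O2. At the start the torsion angle O2-C4-N7-C1 of case A is about 10°, at the saddle point 74°, at the end about -175°, and at the start the torsion O2-C4-N7-C5 of case A is about 180°, at the transition state -53°, at the end about -5°. At the start C4-N7 of case A is 1.37 Å, at the saddle point 1.44 Å, at the end 1.37 Å. The total of the bond angles around N7 of case A is 359° at the start, about 335° at the saddle and 359° at the end. C4-C3 of case A goes from 1.52 Å at the start to 1.51 Å in the transition state and to 1.52 Å at the end. A turn about C4-C3 of case A comes with the motion; the torsion N7-C4-C3-C6 of case A moves from about -80° through 174° in the transition structure to about 65°. The second minimum of case A sits 6.0 kcal/mol above the first, and the tally then gives a return barrier of case A of 11.1 kcal/mol. Now case B, where O15, C10 and C11 take those roles. Its extra feature is H9, on a nitrogen attached to the ring carbon next to C11; that nitrogen also bonds to a fused pair of six-membered rings. The path makes a climb of 12.1 kcal/mol to the saddle point for case B. C11 and C10 of case B trade places: C11 is on the side of O15 at the start, C10 at the end. At the saddle point C11 and C10 of case B straddle the carbonyl plane and lean toward O15. At the transition state the torsion angle O15-C14-N8-C10 of case B comes to 59°; it is about 140° at the start and about -5° at the end, and at the saddle point the dihedral angle O15-C14-N8-C11 of case B comes to -64°; it is about 5° at the start and about -160° at the end. At the start C14-N8 of case B is 1.37 Å, at the saddle point 1.43 Å, at the end 1.36 Å. At the start the angle sum at N8 of case B is 346°, at the transition state about 335°, at the end 356°. C14-O15 of case B moves from 1.23 Å through 1.22 Å at the transition state to 1.22 Å. The contact H9···O15 of case B is 2.2 Å at the start, 2.1 Å at the saddle point and 3.7 Å at the end. The group joined through C13-C14 of case B turns as well; the tilt about C13-C14, counted from flat, of case B reads about 0° in the transition state, against about 30° at the start and about 40° at the end. The step of case B ends 1.7 kcal/mol above its start, and 10.4 kcal/mol for the reverse step of case B completes the account. One way over the top was located in each molecule, and more may exist. Set the two paths side by side now. OrbMol v2 imitates ωB97M-V in def2-TZVPD. With that said, put the two climbs together. The barrier of case A is 5.0 kcal/mol higher than that of case B. Hold both drawings in view when you read that gap, from the rings on the carbonyl out to the far ends. The molecules differ in more than the groups beside the axis.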